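In `N#CC[N:4]=[N+:5]=[N-:8].C[C:3](C=O)=[CH2:9]>>C[C@:3]1(C=O)[N:8]=[N:5][N:4](CC#N)[CH2:9]1`, the bonds to be made are N4-C9 and N8-C3, and the bonds to be cut back are N4-N5 and C9-C3. The step drawn here, read from left to right, is a 1,3-dipolar cycloaddition of an azide to an alkene.

Take the azide, `N#CC[N:4]=[N+:5]=[N-:8]`. A cyanomethyl group, a methylene carbon carrying a cyano group, stands on N4. N4 is double-bonded to N5, the middle nitrogen, which carries the formal plus charge. N5 is double-bonded to N8, the terminal nitrogen, which carries the formal minus charge. The alkene, `[CH2:9]=[C:3](C)C=O`, is an unsaturated aldehyde. Its C3 carries a methyl group and a formyl group and is double-bonded to C9, a methylene end with two hydrogens and no other substituent.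

The ends pair up like this: N4, the azide nitrogen with the cyanomethyl group, meets C9, the methylene end of the alkene, and N8, the terminal nitrogen, meets C3, the carbon with the methyl and formyl groups. N4-N5 drops to a single bond, and C9-C3 drops to a single bond. N5-N8 is drawn as a double bond on both sides of the arrow. The cyano group and the formyl group are drawn unchanged on both sides.

The product, `C[C@@:3]1(C=O)[CH2:9][N:4](CC#N)[N:5]=[N:8]1`, has a new five-membered ring made of C3, N8, N5, N4 and C9, and it carries no formal charges. N4 now bears the cyanomethyl group, N5 and C9, all through single bonds. C3 now bears four different groups, the methyl group, the formyl group, N8 and C9, and is drawn as a stereocentre.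

Geometries from B3LYP-D3(BJ)/def2-SVP; on them electronic energies in the gas phase, barriers from the separated molecules. The barrier of this step: 12.1 kcal/mol at B3LYP-D3(BJ)/def2-SVP; 18.5 kcal/mol at ωB97M-V/def2-TZVP; the move, +6.4 kcal/mol. Eight of ten of the 443 steps of its class computed alike show a move between +5.4 kcal/mol and +7.2 kcal/mol, with a median of +6.3 kcal/mol: this step lies inside that span. What to allow for on a next step of this class computed alike: 0.9 kcal/mol around the barrier at B3LYP-D3(BJ)/def2-SVP with the class's median added, as in eight of ten or more of these steps. On this step itself 12.1 kcal/mol with the median added gives 18.4 kcal/mol, 0.1 kcal/mol from the 18.5 kcal/mol at ωB97M-V/def2-TZVP: within that allowance.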